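How far along its path does the saddle point of the step `O=[C:7]1[O:8][C@H:11]2[CH:10]=[CH:2][C@:6]1(F)[C:4](c1ccco1)=[CH:1]2>>O=[C:7]=[O:8].F[c:6]1[cH:2][cH:10][cH:11][cH:1][c:4]1-c1ccco1` lie, and where does that place the step among others of its class?

The bonds to be made and broken are these: C6-C7 breaks, C11-O8 breaks, and no new bond forms between atoms that start apart. The reactant, `O=[C:7]1[O:8][C@H:11]2[CH:10]=[CH:2][C@:6]1(F)[C:4](c1ccco1)=[CH:1]2`, is a bicycle with C6 and C11 as its bridgeheads. Three two-atom bridges join them: the lactone bridge of C7 and O8, the alkene bridge of C2 and C10, and the alkene bridge of C4 and C1. C7 is a carbonyl carbon, bonded to C6, to O8 and to its exocyclic oxygen. The products are `O=[C:7]=[O:8]`, which holds C7 and O8, and `F[c:6]1[cH:2][cH:10][cH:11][cH:1][c:4]1-c1ccco1`, which holds the other six labelled carbons in one ring.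

As drawn, from left to right, this step is a retro-Diels-Alder loss of carbon dioxide from the bicyclic adduct of a 2-pyrone and an alkyne.

Each bridgehead gives up one bond to the lactone bridge. C6 parts from C7 and keeps its three other partners: fluorine, C2 and C4. C11 parts from O8 and keeps its hydrogen, C10 and C1. With the lactone bridge gone, C6, C2, C10, C11, C1 and C4 make up a six-membered benzene ring. In that ring C6-C2, C6-C4, C10-C11 and C11-C1, all drawn single in the reactant, gain double-bond character. C2-C10 and C4-C1, drawn double in the reactant, become ring bonds of the benzene. In the departing carbon dioxide, O8-C7 rises to a double bond, beside the carbonyl group that C7 already carries.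

The reacting atoms differ in what they bear. C6 carries fluorine directly and has no hydrogen, whereas C11 carries a hydrogen atom and no substituent. Next to C6 stands C4, which bears a furyl group attached through the carbon beside the furan oxygen. C1, C2 and C10 each carry a hydrogen atom. O8 is the ring oxygen of the lactone, and it is bonded to C7 and C11. The furan ring is drawn alike on both sides of the reaction. In the product, fluorine and the furyl group stand on the neighbouring ring carbons C6 and C4.

At B3LYP-D3(BJ)/def2-SVP in the gas phase: electronic energies, counted from the minimum at the reactant end of the path; a bond's progress is the share made of its change in Wiberg bond order between the path's two ends.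

The step has a barrier of 12.1 kcal/mol and a reaction energy of -55.1 kcal/mol.

At the saddle point C6-C7 measures 1.74 Å (bond order 0.65) and C11-O8 measures 1.92 Å (bond order 0.45).

The 372 steps of its class, computed alike, have a median of 39% for how far the two breaking bonds have come at the saddle point, and eight of ten lie between 36% and 41%; here it is 37% on the mean: this step lies at the lower edge of that span, within a point of its end.

Of these steps the half with a reaction energy of -53.4 kcal/mol or under has its saddle points at a median of 39%, the other half at 39%: within a point of each other: in this class the two halves do not part; this step is of the more downhill half.

From class to class: of the 167 classes computed alike, the third whose median reaction energies are the most downhill (-107.9 kcal/mol to -35.0 kcal/mol) has its classes' saddle points at a median of 26%, the middle third 39%, the third at the uphill end (-7.8 kcal/mol to +38.4 kcal/mol) 51%; this step's class, at -53.4 kcal/mol, is of the first third; for related steps textbooks know this direction, the more downhill the earlier the saddle point, as the Hammond postulate.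

Over the steps of this step's class the bond in C6-C7's place is the further along at the saddle point in 0 of every 100, the one in C11-O8's place in 83; in 17 the two are level or no call can be made; in this step C11-O8 is the further along.

Eight of ten or more of the steps of this step's class keep within 3 points of its median; allow for as much on a next step of the class.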